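On the left of `CC[C@H:7]([C:2](C)=[O:9])[Si:4](C)(C)C>>CC/[CH:7]=[C:2](\C)[O:9][Si:4](C)(C)C`, C7 carries an ethyl group, one hydrogen, a trimethylsilyl group through Si4, and the carbonyl carbon C2, which also bears a methyl group and the oxygen O9. As drawn, from left to right, this step is a 1,3-shift of a silyl group from carbon to oxygen. The left-hand molecule is a ketone with silicon on the carbon next to the carbonyl group, and C7 is drawn as a stereocentre with four different groups. The right-hand molecule is a silyl enol ether, with no stereocentre drawn. Its C7 has the ethyl group, the hydrogen and C2 as neighbours, and its C2 has the methyl group and O9. On the left, O9 is bonded to C2 alone; on the right, it stands between C2 and Si4. Si4-O9 is the new bond. Si4-C7 is lost. C7-C2 rises to a double bond, and C2-O9 drops to a single bond. Across that double bond, the ethyl group on C7 and the methyl group on C2 are drawn on the same side, which places the ethyl group opposite O9. Electronic energies in the gas phase are used throughout; one set of geometries, optimised at B3LYP-D3(BJ)/def2-SVP, serves both levels; a reaction energy is the difference between the reactant and the product, each at its lowest located minimum. This step's reaction energy is -11.9 kcal/mol at M06-2X/def2-TZVP and -9.3 kcal/mol at ωB97M-V/def2-TZVP; that is a shift of +2.6 kcal/mol. Within the class, over 203 counted steps, the shift has a median of +2.9 kcal/mol, eight of ten from +2.5 kcal/mol to +3.4 kcal/mol; among those counted, this step lies inside that span. Given a further step of the class, the reaction energy at ωB97M-V/def2-TZVP is estimated as the one at M06-2X/def2-TZVP plus 2.9 kcal/mol; the margin is 0.5 kcal/mol, that span's farthest reach from its median; that margin is on the change of level alone. For this step the rule yields -11.9 kcal/mol plus 2.9 kcal/mol, that is -9.0 kcal/mol; the value computed at ωB97M-V/def2-TZVP is -9.3 kcal/mol, 0.3 kcal/mol away, inside the margin.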